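Two bonds have to be made in `CC[C:1]#[N+:8][CH2-:7].CC(=O)O[CH:3]=[CH2:2]>>CC[C:1]1=[N:8][CH2:7][CH2:2][C@H:3]1OC(C)=O`: C1-C3 and C7-C2. No bond breaks as drawn, C1-N8 drops from a triple to a double bond, and C3-C2 drops to a single bond.

Take the left side. In `CC[C:1]#[N+:8][CH2-:7]` the chain runs from an ethyl group through C1 and N8 to C7. C1 is triply bonded to N8, N8 bears a formal positive charge, and C7, a methylene end, bears a formal negative charge. The two atoms that take on new bonds, C1 and C7, are the outer atoms of this three-atom chain. In `CC(=O)O[CH:3]=[CH2:2]` the atoms that take on new bonds are the two carbons of the double bond: C2 is a terminal methylene carbon, and C3 carries one hydrogen and the oxygen of the acetoxy group.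

On the right stands `CC[C:1]1=[N:8][CH2:7][CH2:2][C@H:3]1OC(C)=O`, with the ethyl group still on C1 and the acetoxy group still on C3. One new bond joins the two substituted carbons, C1 and C3, and the other joins the two methylene carbons, C7 and C2. The structure `CCC1=NCC[C@H]1OC(C)=O` holds a five-membered ring with one nitrogen in it.

The step drawn here, read from left to right, is a 1,3-dipolar cycloaddition of a nitrile ylide to an alkene.

Three questions are open. Where on the path does the transition state lie, how high does it stand, and how far have the bonds changed when it is reached?

Energies and bond orders come in now. Unless something else is named, an energy here is an electronic energy at B3LYP-D3(BJ)/def2-SVP in the gas phase and a barrier is counted from the complex of the two partners. The charges are IAO charges and the bond orders are of Wiberg's kind, in the IAO basis. Look at C1 and C3, and at C7 and C2: 24% into the stretch of the path in which the bonds change, the electronic energy at B3LYP-D3(BJ)/def2-SVP in the gas phase stands at 7.4 kcal/mol above the complex of the two partners; C1-C3 is 2.58 Å long (bond order 0.11), C7-C2 is 2.77 Å long (0.10).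

Where on this stretch does the top of the climb lie? The transition state is reached at 42% of the stretch of the path in which the bonds change.

How high is that transition state? The computed climb to it is a barrier that comes to 9.4 kcal/mol in electronic energy above the complex of the two partners at B3LYP-D3(BJ)/def2-SVP in the gas phase. Beside it stands a barrier that comes to 10.6 kcal/mol in electronic energy above the complex of the two partners at ωB97M-V/def2-TZVP//B3LYP-D3(BJ)/def2-SVP in the gas phase.

How far have the bonds come there? Judged by how far the bond changes have come at the transition state, 25% on average (under 40% early, over 60% late), the transition state is early; the per cent of the stretch says where it lies on the way, which is another measure.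

Along the path the bonds change in one stage. Return to C1-C3 and C7-C2: 74% into the stretch of the path in which the bonds change, the electronic energy at B3LYP-D3(BJ)/def2-SVP in the gas phase stands at 11.9 kcal/mol below the complex of the two partners; C1-C3 is 2.06 Å long (bond order 0.68), C7-C2 is 1.98 Å long (0.78). At 74% of that stretch the path is not yet at its end: the energy there lies 51.9 kcal/mol above the minimum at the product end of the path. The calculation gives a -63.8 kcal/mol reaction energy in electronic energy between the minima at the two ends of the path at B3LYP-D3(BJ)/def2-SVP in the gas phase. For steps of this kind the more reliable ωB97M-V/def2-TZVP puts the reaction energy about 8 kcal/mol lower than B3LYP-D3(BJ)/def2-SVP does, which would make it about -72 kcal/mol for this step.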